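The question is what happens in the step `[C-:9]#[O+:8].C[C:6](=[CH:3]N)[CH3:7]>>C[C:6](=[C:9]=[O:8])[CH:3](N)[CH3:7]`: which bonds change, what its transition state looks like and how high its barrier is.

The forecaster thought of carbon monoxide as a carbon-terminus nucleophile that could also act as a soft electrophile. On the other side, C6 carries C7 and a second methyl group, and it is double-bonded to C3, which bears the amino group. Two bonds form, C6-C9 and C3-C7, and one breaks, C7-C6. C9-O8 drops to a double bond and C3-C6 drops to a single bond. C6 ends with a double bond to C9.

The forecaster pictured all of this as one concerted motion. It reasoned that C6 would attack C9 and leave cationic character at C3. It thought that the amino group should stabilise that character as an iminium. The methyl group C7 should migrate to that carbon, and the charge on C9 should drain into O8. The forecaster guessed a definite length for C6-C9 and another for C3-C7, with the methyl group bridging C6 and C3. It reasoned that a neutral methyl shift should be slow. It also expected carbon monoxide to be a reluctant partner without a metal. Against those two costs, the amino group should help at C3 and make C6 a better nucleophile. The forecaster weighed these effects and guessed one figure for the barrier. The transition state should sit roughly midway along the path.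

Now the calculation. Partner A is `[C-:9]#[O+:8]`, which bears O8 and C9, and partner B is `C[C:6]([CH3:7])=[CH:3]N`, which bears C3, C6 and C7. The path runs in one stage.

The geometry answers the question of the bonds. The optimised structure has C6-C9 measuring 1.51 Å at the transition state. The forecast of 1.85 Å for C6-C9 is 0.34 Å longer than the calculated value. The migrating methyl group sits with C3-C7 measuring 1.95 Å, and the forecast of 2.05 Å for C3-C7 is 0.10 Å longer than the calculated value and counts as a hit. The finished molecule has C6-C9 measuring 1.33 Å at the product end of the path and C3-C7 measuring 1.54 Å. The breaking bond appears as C7-C6 measuring 1.51 Å at the reactant end of the path and as C7-C6 measuring 1.83 Å at the transition state. Of the two contacts to the methyl carbon, C3-C7 at the transition state, 1.95 Å, is longer than C7-C6, 1.83 Å.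

Bond orders give a second view of the same structure. Bond orders are Wiberg bond orders in the IAO basis and charges are IAO charges, at B3LYP-D3(BJ)/def2-SVP. The three bonds that form or break carry a bond order of 1.14 for C6-C9 at the transition state, a bond order of 0.46 for C3-C7 and a bond order of 0.51 for C7-C6. The two bonds that remain throughout stand at a bond order of 1.88 for C9-O8 and a bond order of 1.09 for C3-C6. C6-C9 has covered 68% of the way to its product bond order, and C3-C7 has covered 45% of the way to its product bond order. C7-C6 has covered 51% of the way to its product bond order, and the three forming and breaking bonds have made 55% of their change in bond order on average. On the position along the path, the blind forecast that the transition state would be central holds: the transition state is central.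

Next come the orbitals of the two molecules. Partner B has the HOMO of partner B at -5.1 eV at B3LYP-D3(BJ)/def2-SVP and the LUMO of partner B at 1.3 eV at B3LYP-D3(BJ)/def2-SVP. Partner A has the HOMO of partner A at -10.3 eV at B3LYP-D3(BJ)/def2-SVP and the LUMO of partner A at -0.8 eV at B3LYP-D3(BJ)/def2-SVP. Setting these against each other, the gap from the HOMO of partner B to the LUMO of partner A at B3LYP-D3(BJ)/def2-SVP, 4.3 eV, is smaller than the gap from the HOMO of partner A to the LUMO of partner B at B3LYP-D3(BJ)/def2-SVP, 11.5 eV. Charge moves between the two molecules as well: partner B has given up 0.44 e of charge at the transition state, and partner A has taken up 0.44 e of charge at the transition state.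

What remains is the energy. The level is ωB97M-V/def2-TZVP//B3LYP-D3(BJ)/def2-SVP in the gas phase and the energies are given in electronic energy, unless something else is named; a barrier is counted from the complex of the two partners. The cost of reshaping divides between the partners: the electronic distortion energy of partner A at B3LYP-D3(BJ)/def2-SVP in the gas phase, 9.7 kcal/mol, is smaller than that of partner B, 83.9 kcal/mol. The 9.7 kcal/mol of electronic energy to distort partner A, the 83.9 kcal/mol of electronic energy to distort partner B and the electronic interaction energy of -16.4 kcal/mol between them add up to the barrier of 77.2 kcal/mol in electronic energy above the separated molecules at B3LYP-D3(BJ)/def2-SVP in the gas phase. The reaction itself comes with a 4.8 kcal/mol reaction energy in electronic energy between the minima at the two ends of the path at ωB97M-V/def2-TZVP//B3LYP-D3(BJ)/def2-SVP in the gas phase. The climb for this step comes to a barrier of 85.1 kcal/mol in electronic energy above the complex of the two partners at ωB97M-V/def2-TZVP//B3LYP-D3(BJ)/def2-SVP in the gas phase. The blind forecast of 47.0 kcal/mol for the barrier in electronic energy above the complex of the two partners at ωB97M-V/def2-TZVP//B3LYP-D3(BJ)/def2-SVP in the gas phase lies 38.1 kcal/mol under the calculated value.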